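The case is drawn as `C[Si:8](C)(C)[C@H:9]1[CH:6]=[CH:2][CH:3]=[C:5]1c1ncco1>>C[Si:8](C)(C)[C@@:5]1(c2ncco2)[CH:9]=[CH:6][CH:2]=[CH:3]1`. The reactant is a five-membered carbon ring. C9, the one ring carbon with four single bonds, carries a hydrogen and the trimethylsilyl group through Si8. Its ring neighbour C5 carries the oxazole ring and stands in a double bond to C3. In the product, C5 carries both the trimethylsilyl group and the oxazole ring, and C9 keeps its hydrogen. Si8-C9 breaks and Si8-C5 forms. Within the ring, C9-C6 rises to a double bond, C3-C2 rises to a double bond, C5-C3 drops to a single bond and C2-C6 drops to a single bond.

As drawn, from left to right, this step is a [1,5]-sigmatropic shift of a silyl group around a cyclopentadiene ring.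

The saddle point and the minima on both sides were optimised at B3LYP-D3(BJ)/def2-SVP, and every other level discussed here is a single point on those structures. How high is the barrier at the level of the optimisation, and what reaction energy comes with it? What does each of the other levels give for this same saddle point, and how far does its number lie from the first one?

Barriers are counted from the reactant at its lowest located minimum; unless something else is named they are given in electronic energy, in the gas phase, at B3LYP-D3(BJ)/def2-SVP. The calculation gives the step a barrier of 16.8 kcal/mol in electronic energy above the reactant at its lowest located minimum at B3LYP-D3(BJ)/def2-SVP in the gas phase. Between its two sides stands a 7.3 kcal/mol reaction energy in electronic energy between the separate, relaxed molecules of the two sides at B3LYP-D3(BJ)/def2-SVP in the gas phase.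

The basis set comes next, with the functional kept. This change brings a barrier of 17.0 kcal/mol in electronic energy above the reactant at its lowest located minimum at B3LYP-D3(BJ)/def2-TZVP//B3LYP-D3(BJ)/def2-SVP in the gas phase. Beside it stands a 7.1 kcal/mol reaction energy in electronic energy between the separate, relaxed molecules of the two sides at B3LYP-D3(BJ)/def2-TZVP//B3LYP-D3(BJ)/def2-SVP in the gas phase. In electronic energy in the gas phase, the change from B3LYP-D3(BJ)/def2-SVP to B3LYP-D3(BJ)/def2-TZVP//B3LYP-D3(BJ)/def2-SVP moves the barrier, counted from the reactant at its lowest located minimum, by 0.2 kcal/mol, which counts as about the same.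

A second functional, on that same basis set, brings a barrier of 14.5 kcal/mol in electronic energy above the reactant at its lowest located minimum at PBE0-D3(BJ)/def2-TZVP//B3LYP-D3(BJ)/def2-SVP in the gas phase. The same single point supplies a 6.7 kcal/mol reaction energy in electronic energy between the separate, relaxed molecules of the two sides at PBE0-D3(BJ)/def2-TZVP//B3LYP-D3(BJ)/def2-SVP in the gas phase. In electronic energy in the gas phase, the change from B3LYP-D3(BJ)/def2-SVP to PBE0-D3(BJ)/def2-TZVP//B3LYP-D3(BJ)/def2-SVP lowers the barrier, counted from the reactant at its lowest located minimum, by 2.3 kcal/mol.

A third functional, again on that basis set, arrives at a barrier of 16.3 kcal/mol in electronic energy above the reactant at its lowest located minimum at ωB97X-D/def2-TZVP//B3LYP-D3(BJ)/def2-SVP in the gas phase. From the same single point comes a 5.8 kcal/mol reaction energy in electronic energy between the separate, relaxed molecules of the two sides at ωB97X-D/def2-TZVP//B3LYP-D3(BJ)/def2-SVP in the gas phase. In electronic energy in the gas phase, the change from B3LYP-D3(BJ)/def2-SVP to ωB97X-D/def2-TZVP//B3LYP-D3(BJ)/def2-SVP moves the barrier, counted from the reactant at its lowest located minimum, by 0.6 kcal/mol, which counts as about the same.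

The final level departs in functional and in basis set alike, and it delivers a barrier of 13.4 kcal/mol in electronic energy above the reactant at its lowest located minimum at M06-2X/6-311+G(d,p)//B3LYP-D3(BJ)/def2-SVP in the gas phase. Its single point also supplies a 4.4 kcal/mol reaction energy in electronic energy between the separate, relaxed molecules of the two sides at M06-2X/6-311+G(d,p)//B3LYP-D3(BJ)/def2-SVP in the gas phase. In electronic energy in the gas phase, the change from B3LYP-D3(BJ)/def2-SVP to M06-2X/6-311+G(d,p)//B3LYP-D3(BJ)/def2-SVP lowers the barrier, counted from the reactant at its lowest located minimum, by 3.4 kcal/mol.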